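The question is which bonds change in the step `C1CC1[NH2+:1][BH3-:9].CCC[N:8]=[CH2:5]>>C1CC1[NH:1][BH2:9].CCC[NH:8][CH3:5]`, and how high its barrier stands. N1 carries a cyclopropyl group, B9, H1 and one further hydrogen, and it bears a formal positive charge. B9 carries H9 and two further hydrogens, and it bears a formal negative charge. In the other molecule, N8 carries a propyl group and is doubly bonded to C5, a methylene end with two hydrogens. The step drawn here, read from left to right, is a transfer of two hydrogens from an amine borane to an imine. The hydrogen taken from N1 is H1, and the hydrogen taken from B9 is H9. H1-N1 breaks and H1-N8 forms. B9-H9 breaks and H9-C5 forms. C5-N8 drops to a single bond. The new amine has the former H1 on N8, and C5 is now a methyl group on that nitrogen. In the other product, N1 bears one hydrogen and B9 bears two, and neither atom carries a formal charge. One level throughout, B3LYP-D3(BJ)/def2-SVP, gas phase, geometries and harmonic frequencies included; in this class two molecules meet at the saddle point; each barrier is taken from the separated molecules. The zero-point energy is the vibrational energy left at absolute zero; the saddle point's share less the starting point's is added to the electronic barrier. A barrier of 2.3 kcal/mol with zero-point energy stands beside this step's electronic barrier of 4.2 kcal/mol: the correction is -1.9 kcal/mol. A median correction of -1.4 kcal/mol comes from 113 counted steps of the class; the range -1.9 kcal/mol to -0.8 kcal/mol covers four of five; the step told here lies at the lower end of that range. Expect a further step's barrier with zero-point energy to be its electronic barrier less 1.4 kcal/mol, with a margin of 0.6 kcal/mol, as in at least four of five counted steps of the class. 4.2 kcal/mol less 1.4 kcal/mol leaves 2.8 kcal/mol; computed: 2.3 kcal/mol; the gap, 0.5 kcal/mol, lies inside the margin. This step's electronic barrier is better taken from ωB97M-V/def2-TZVP, which on the same geometries gives 12.0 kcal/mol.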